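Notes to self on this step: `C[Se@:4](=[O:7])[C:3](C)(CC(F)(F)F)[CH3:6]>>C[Se:4][OH:7].C[C:3](CC(F)(F)F)=[CH2:6]`.

On seeing the structures, the forecaster pictured O7 reaching over to H6 on C6 as Se4 let go of C3. As drawn, from left to right, this step is a selenoxide syn elimination.

Reading the drawing comes next. Se4 carries a methyl group, O7 and C3. C3 carries a methyl group, the methyl carbon C6 and a trifluoroethyl group. H6 is one of the hydrogens on C6. Across the step H6-O7 forms, H6-C6 breaks and C3-Se4 breaks. C6-C3 rises to a double bond and Se4-O7 drops to a single bond. The products are `C[Se]O` and `C=C(C)CC(F)(F)F`.

The forecaster pictured the electrons moving round a ring of five atoms: O7, Se4, C3, C6 and H6. The forecaster reasoned that C3, as a fully substituted carbon, would have a weakened bond to Se4. It thought C3 would gain relief as it flattened toward a trigonal alkene carbon. It thought the trifluoromethyl group would pull electron density through the framework and make H6 a little more acidic. The forecaster argued that this effect should be modest. The forecaster also argued that the oxygen on selenium should be strongly basic. From these points the forecaster guessed a figure for the barrier.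

For the saddle point, the forecaster expected H6 roughly midway between C6 and O7. It guessed a length for each of the two bonds to H6. The forecaster expected the bond between C3 and Se4 to be elongated but still present. It judged the bonds to H6 partly made and partly broken, with the alkene only partly developed. The forecaster concluded that the transition state would be central.

Now the calculation. The optimised saddle point has a single imaginary frequency of 898i cm-1; the path has a single stage.

Start with C6, where the calculation has H6-C6 at 1.10 Å at the reactant end of the path and H6-C6 at 1.29 Å at the transition state. The forecast of 1.33 Å for H6-C6 proved 0.04 Å too long, which counts as a hit.

For the new bond to H6 the optimised structures have H6-O7 at 0.97 Å at the product end of the path and H6-O7 at 1.33 Å at the transition state. The forecast of 1.28 Å for H6-O7 proved 0.05 Å too short, which counts as a hit.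

Se4 and C3 are the third pair to check, with C3-Se4 at 2.07 Å at the reactant end of the path and C3-Se4 at 2.56 Å at the transition state. The dihedral through the ring comes out as an angle H6-C6-C3-Se4 of 4° at the transition state.

Now the motion along the saddle: of the stretching of the three forming and breaking bonds in the imaginary mode, H6-O7 makes up 56%, and of the stretching of the three forming and breaking bonds in the imaginary mode, H6-C6 makes up 44%. Of the stretching of the three forming and breaking bonds in the imaginary mode, C3-Se4 makes up 1%. Along the path H6-C6 and H6-O7 change together.

Bond orders come next. The charges are IAO charges and the bond orders are of Wiberg's kind, in the IAO basis, at B3LYP-D3(BJ)/def2-SVP. Around the moving hydrogen the calculation assigns H6-O7 with a bond order of 0.37 at the transition state and H6-C6 with a bond order of 0.53. Among the heavy atoms of the ring stand C3-Se4 with a bond order of 0.41, C6-C3 with a bond order of 1.30 and Se4-O7 with a bond order of 1.09. The bond order of C3-Se4 at the transition state, 0.41, is smaller than that of H6-C6, 0.53.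

How far has each bond come? H6-O7 has covered 43% of the way to its product bond order at the transition state; H6-C6 has covered 44% of the way to its product bond order. C3-Se4 has covered 47% of the way to its product bond order. The three forming and breaking bonds have made 45% of their change in bond order on average, and H6-O7, H6-C6 and C3-Se4 are about equally far along at the transition state. On where the saddle point sits, the blind forecast that the transition state would be central holds: the saddle point is central.

What happens to the charge on each ring atom? The selenium atom opens with a charge of 1.05 e on Se4 at the reactant end of the path, next to a charge of 0.69 e on Se4 at the transition state. For the oxygen the pair is a charge of -0.86 e on O7 at the reactant end of the path and a charge of -0.71 e on O7 at the transition state. The moving hydrogen has a charge of 0.16 e on H6 at the reactant end of the path and a charge of 0.23 e on H6 at the transition state. Its carbon shows a charge of -0.40 e on C6 at the reactant end of the path and a charge of -0.44 e on C6 at the transition state. The other carbon of the new double bond has a charge of -0.08 e on C3 at the reactant end of the path and a charge of 0.04 e on C3 at the transition state.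

Energies close these notes, with one convention ahead of them: the setting, unless another is named: electronic energy with zero-point energy, PBE0-D3(BJ)/def2-TZVP//B3LYP-D3(BJ)/def2-SVP, the gas phase, with a barrier measured from the minimum at the reactant end of the path. For the whole step the calculation puts down a -4.7 kcal/mol reaction energy at PBE0-D3(BJ)/def2-TZVP//B3LYP-D3(BJ)/def2-SVP in the gas phase, in electronic energy with zero-point energy, between the minima at the two ends of the path. The climb to the saddle point comes out as a 16.0 kcal/mol barrier at PBE0-D3(BJ)/def2-TZVP//B3LYP-D3(BJ)/def2-SVP in the gas phase, in electronic energy with zero-point energy, above the minimum at the reactant end of the path. The blind forecast of 19.0 kcal/mol for the barrier in electronic energy with zero-point energy above the minimum at the reactant end of the path at PBE0-D3(BJ)/def2-TZVP//B3LYP-D3(BJ)/def2-SVP in the gas phase proved 3.0 kcal/mol too high.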